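At the reactant end of the path nothing has moved yet, and the whole molecule is one open chain of six carbons with an ether oxygen at one end: `FC(F)(F)O/[CH:3]=[CH:9]/[CH:7]=[CH:4]\[CH:5]=[CH2:8]>>FC(F)(F)O[C@@H:3]1[CH2:8][CH:5]=[CH:4][CH:7]=[CH:9]1`. The step drawn here, read from left to right, is a 6 pi electrocyclic ring closure.

Walk the chain from the oxygen end, so I can redraw it from memory. C3 carries one hydrogen and the oxygen of the trifluoromethoxy group, and it is double-bonded to C9. C9 is singly bonded to C7, C7 is double-bonded to C4, C4 is singly bonded to C5, and C5 is double-bonded to C8, the methylene end. Three double bonds alternate with two single bonds along the chain. Stereo as drawn: across the C3-C9 double bond, the oxygen and C7 stand on opposite sides; across the C4-C7 double bond, C9 and C5 stand on the same side.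

Now the bond changes. The chain ends are C3 and C8, and the one new bond is C8-C3, which closes the ring. No bond breaks outright in this step; everything else is a shift of the double bonds along the chain. C9-C3 drops to a single bond. C7-C9 rises to a double bond. C4-C7 drops to a single bond. C5-C4 rises to a double bond. C8-C5 drops to a single bond. That makes six bonds that change in all.

The product is a cyclohexadiene: a six-membered ring running C3, C8, C5, C4, C7, C9 and back to C3, with its double bonds at C5-C4 and C7-C9. C8 is now a ring methylene bonded to C3 and C5. C3 is now a saturated carbon with four different neighbours: hydrogen, the oxygen, C8 and C9. The product is drawn as one configuration at that centre.

What the reacting atoms bear: C3 is the one carbon with a group besides hydrogen, the trifluoromethoxy group, whose oxygen keeps its bond to C3 throughout. At the other chain end, C8 bears two hydrogens and nothing else. C9, next to C3, and C5, next to C8, bear one hydrogen each, and so do C7 and C4.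

A bond's progress is the share made of its change in Wiberg bond order from end to end of the path; the energies, electronic, in the gas phase, at B3LYP-D3(BJ)/def2-SVP, count from the minimum at the reactant end of the path. 16.1 kcal/mol is the barrier, -25.6 kcal/mol the reaction energy. The saddle point has C8-C3 at 2.30 Å (bond order 0.37). The forming bond has come 35% of its way at the saddle point; the 174 steps of its class computed alike show a median of 40%, eight of ten between 37% and 41%: this step lies under the lower end of that span. These steps split at their median reaction energy, -22.7 kcal/mol: the more downhill half has its saddle points at a median of 41%, the other half at 39%: 2 points apart, the more downhill half the further along, but step by step the tie is weak (a correlation of -0.45 between reaction energy and progress; short of -0.50): in this class the two halves do not part clearly; this step is of the more downhill half. From class to class: of the 87 classes computed alike, the third whose median reaction energies are the most downhill (-107.9 kcal/mol to -31.5 kcal/mol) has its classes' saddle points at a median of 27%, the middle third 39%, the third at the uphill end (-9.5 kcal/mol to +39.7 kcal/mol) 51%; this step's class, at -22.7 kcal/mol, is of the middle third; for related steps textbooks know this direction, the more downhill the earlier the saddle point, as the Hammond postulate; inside this step's own class, as said, the halves do not show it. On a next step of this step's class allow for 3 points to either side of the class's median: eight of ten or more of its steps lie within that.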